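What has to be made and broken in `CC[C@@H:6]([CH2:9]c1ccco1)[O:2][C:1](SC)=[S:5]>>CC/[CH:6]=[CH:9]\c1ccco1.CS[C:1](=[O:2])[SH:5]`? H9-S5 has to form, while H9-C9 and C6-O2 have to break. As drawn, from left to right, this step is a Chugaev elimination.

A careful reader checks the drawing atom by atom. C6 carries O2, O2 is joined to C1, and C1 carries the doubly bonded S5 beside the sulfur that bears the methyl group. C9 is the neighbour of C6, carries the furan ring and holds H9. H9 has to pass from C9 to S5. C9-C6 rises to a double bond, O2-C1 rises to a double bond, and C1-S5 drops to a single bond. At the saddle point the reacting atoms H9, S5, C1, O2, C6 and C9 form a ring of six atoms. The saddle point and the minima on both sides were optimised at B3LYP-D3(BJ)/def2-SVP, and every other level is a single point on those geometries.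

What has to be known now? How high is the saddle point at the geometry's own level? What do the other levels give for it? How far from the first value does each of them lie?

Unless something else is named, an energy here is an electronic energy at B3LYP-D3(BJ)/def2-SVP in the gas phase and a barrier is counted from the reactant at its lowest located minimum. On that footing the calculation gives a barrier of 37.5 kcal/mol at B3LYP-D3(BJ)/def2-SVP in the gas phase, in electronic energy, above the reactant at its lowest located minimum. A sceptic asks next for another level, and the answer is a barrier of 38.3 kcal/mol at B3LYP/6-31G(d)//B3LYP-D3(BJ)/def2-SVP in the gas phase, in electronic energy, above the reactant at its lowest located minimum. The remaining level comes out with a barrier of 44.4 kcal/mol at ωB97X-D/def2-SVP//B3LYP-D3(BJ)/def2-SVP in the gas phase, in electronic energy, above the reactant at its lowest located minimum.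

What about the two ends of the step, the reactant against the two products? The computed value for the geometry's own level is a reaction energy of 14.3 kcal/mol at B3LYP-D3(BJ)/def2-SVP in the gas phase, in electronic energy, between the separate, relaxed molecules of the two sides. Next stands a reaction energy of 8.0 kcal/mol at B3LYP/6-31G(d)//B3LYP-D3(BJ)/def2-SVP in the gas phase, in electronic energy, between the separate, relaxed molecules of the two sides. The remaining level has a reaction energy of 17.2 kcal/mol at ωB97X-D/def2-SVP//B3LYP-D3(BJ)/def2-SVP in the gas phase, in electronic energy, between the separate, relaxed molecules of the two sides.

Now the barriers once more, each held against the reference, in the order already taken. How large is each gap? With B3LYP-D3(BJ)/def2-SVP as the reference, B3LYP/6-31G(d)//B3LYP-D3(BJ)/def2-SVP moves the barrier, counted from the reactant at its lowest located minimum, by no more than 0.8 kcal/mol, in electronic energy in the gas phase: the two values count as about the same. For the remaining level, with B3LYP-D3(BJ)/def2-SVP as the reference, ωB97X-D/def2-SVP//B3LYP-D3(BJ)/def2-SVP gives a barrier, counted from the reactant at its lowest located minimum, that is 6.9 kcal/mol higher, in electronic energy in the gas phase.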